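`C[CH:9]=[N+:3]=[N-:6].COC(=O)[C:1]1=[CH:8]C(=O)C=CC1=O`

The diazo carbon C9 of `C[CH:9]=[N+:3]=[N-:6]` carries a methyl group and one hydrogen and is doubly bonded to N3, which bears the formal positive charge; the terminal nitrogen N6 bears the formal negative charge. In `COC(=O)[C:1]1=[CH:8]C(=O)C=CC1=O`, the ring double bond C8-C1 joins two unlike carbons. C1 carries the ester group and is attached to a ring carbonyl group, whereas C8 carries a hydrogen and is attached to the other ring carbonyl group. The second ring double bond stands on neither of these two carbons and remains in the drawn product.

As drawn, from left to right, this step is a 1,3-dipolar cycloaddition of a diazo compound to an alkene.

Two bonds form: C9-C8 and N6-C1. The first joins the carbon bearing the methyl group to the ring carbon bearing hydrogen; the second joins the terminal nitrogen to the ring carbon bearing the ester group. In the drawn product, C9-N3 drops to a single bond, and C8-C1 drops to a single bond. C1, C8, C9, N3 and N6 then make up a five-membered ring, fused at C1 and C8 to the six-membered ring. C1 is bonded there to the ester group, a ring carbonyl carbon, C8 and N6.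

Three matters remain open. How high is the barrier? Where along the path does the transition state lie? Do C9-C8 and N6-C1 change together, or one after the other?

Two conventions apply to the numbers along the path. Here, unless something else is named, an energy here is an electronic energy at B3LYP-D3(BJ)/def2-SVP in the gas phase, and a barrier is counted from the complex of the two partners. Further, by bond order is meant the Wiberg bond order in the IAO basis, by charge the IAO charge.

The atoms to watch are the pair C9 and C8 and the pair N6 and C1. On the computed path, 1% into the stretch of the path in which the bonds change, the electronic energy at B3LYP-D3(BJ)/def2-SVP in the gas phase stands at 2.1 kcal/mol above the complex of the two partners; C9-C8 is 2.57 Å long (bond order 0.11), N6-C1 is 2.72 Å long (0.06).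

The next place to look is the top of the energy profile. Where does it stand on the path? The transition state lies at 33% of the stretch of the path in which the bonds change, and judged by how far the bond changes have come, the transition state is early. The climb to that saddle point comes out as a barrier of 6.9 kcal/mol in electronic energy above the complex of the two partners at B3LYP-D3(BJ)/def2-SVP in the gas phase. Beside it stands a barrier of 6.4 kcal/mol in electronic energy above the complex of the two partners at ωB97M-V/def2-TZVP//B3LYP-D3(BJ)/def2-SVP in the gas phase.

The same two pairs of atoms can be read again at the saddle point. 33% into the stretch of the path in which the bonds change, the electronic energy at B3LYP-D3(BJ)/def2-SVP in the gas phase stands at 6.9 kcal/mol above the complex of the two partners; C9-C8 is 2.10 Å long (bond order 0.43), N6-C1 is 2.44 Å long (0.20). Which of the two new bonds has come further there? At the transition state, N6-C1 is less advanced than C9-C8.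

The question of sequence now extends over the whole stretch. Does any intermediate divide the path? The path runs in one stage. And how do the two new bonds compare along the way? Along the path N6-C1 lags behind C9-C8. On the scale of the stretch, C9-C8 reaches half of its change at 38% of the stretch of the path in which the bonds change, while N6-C1 reaches half of its change at 68% of that stretch.

What remains to look at is the ring of C1, C8, C9, N3 and N6 on the far side of the saddle point. On that side of the path, 77% into the stretch of the path in which the bonds change, the electronic energy at B3LYP-D3(BJ)/def2-SVP in the gas phase stands at 7.5 kcal/mol below the complex of the two partners; C9-C8 is 1.60 Å long (bond order 0.90), N6-C1 is 1.98 Å long (0.57).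

The point at 77% of that stretch is not the path's end: its energy stands 8.5 kcal/mol above the minimum at the product end of the path. The calculation closes with a reaction energy in electronic energy between the minima at the two ends of the path at B3LYP-D3(BJ)/def2-SVP in the gas phase that comes to -16.0 kcal/mol. For steps much like this one the more reliable ωB97M-V/def2-TZVP puts the reaction energy about 11 kcal/mol lower than B3LYP-D3(BJ)/def2-SVP does, which would make it about -27 kcal/mol for this step.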